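In the reaction as drawn, `C[BH-:8](C)[N+:6](C1OCCO1)=[C:3](C)C>>C[B:8](C)[N:6](C1OCCO1)[CH:3](C)C`, B8 carries two methyl groups and H8 and bears a formal negative charge. N6 bears a formal positive charge, is bonded to B8, and is doubly bonded to C3, which carries two methyl groups. The third substituent on N6 is a saturated ring, attached through the carbon that stands between the two ring oxygens. That ring has five members, two of them oxygen atoms. Between the two sides, H8-C3 forms, B8-H8 breaks, and C3-N6 drops to a single bond. On the right, both formal charges are gone.

The step drawn here, read from left to right, is a hydride shift from boron to carbon in the Lewis adduct of a borane and an imine. The step starts from the Lewis adduct of the borane and the imine, and the B-N bond stays; the saddle point and the path are computed here for that adduct alone, in the gas phase.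

How high is the saddle point between these two structures? From which point is that height counted, and how far does the number move with the method and with a surrounding continuum? The setting, unless another is named: electronic energy, ωB97M-V/def2-TZVP//B3LYP-D3(BJ)/def2-SVP, the gas phase, with a barrier measured from the reactant at its lowest located minimum. For this step, the calculation gives a barrier of 18.4 kcal/mol in electronic energy above the reactant at its lowest located minimum at ωB97M-V/def2-TZVP//B3LYP-D3(BJ)/def2-SVP in the gas phase.

What happens to the count if it starts where the path itself ends? The minimum at the reactant end is a starting point of its own, and from there the same saddle point has a barrier of 16.3 kcal/mol in electronic energy above the minimum at the reactant end of the path at ωB97M-V/def2-TZVP//B3LYP-D3(BJ)/def2-SVP in the gas phase.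

What of the level of theory? The same three structures can be taken through several methods, one after another. With the saddle point and the minima on both sides kept as optimised at B3LYP-D3(BJ)/def2-SVP, the barrier in electronic energy above the reactant at its lowest located minimum in the gas phase comes to 18.9 kcal/mol at B3LYP-D3(BJ)/def2-SVP, 19.4 kcal/mol at B3LYP-D3(BJ)/6-31G(d), 17.5 kcal/mol at PBE0-D3(BJ)/def2-SVP, 19.0 kcal/mol at ωB97X-D/def2-TZVP and 18.4 kcal/mol at ωB97M-V/def2-TZVP. Each of these levels also has its own shift against the level of the geometry. For the first, with B3LYP-D3(BJ)/def2-SVP as the reference, B3LYP-D3(BJ)/6-31G(d)//B3LYP-D3(BJ)/def2-SVP moves the barrier, counted from the reactant at its lowest located minimum, by no more than 0.5 kcal/mol, in electronic energy in the gas phase: the two values count as about the same. For the second, with B3LYP-D3(BJ)/def2-SVP as the reference, PBE0-D3(BJ)/def2-SVP//B3LYP-D3(BJ)/def2-SVP gives a barrier, counted from the reactant at its lowest located minimum, that is 1.4 kcal/mol lower, in electronic energy in the gas phase. For the third, with B3LYP-D3(BJ)/def2-SVP as the reference, ωB97X-D/def2-TZVP//B3LYP-D3(BJ)/def2-SVP moves the barrier, counted from the reactant at its lowest located minimum, by no more than 0.1 kcal/mol, in electronic energy in the gas phase: the two values count as about the same.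

The last variation is the surrounding medium, with two solvents, each treated in two continuum models. For the first solvent, going from the gas phase to a conductor-like polarizable continuum model of toluene at B3LYP-D3(BJ)/def2-SVP, in electronic energy, raises the barrier, counted from the reactant at its lowest located minimum, by 1.3 kcal/mol, and going from the gas phase to the SMD (solvation model based on density) continuum model of toluene at B3LYP-D3(BJ)/def2-SVP, in electronic energy, raises the barrier, counted from the reactant at its lowest located minimum, by 2.0 kcal/mol. For the second solvent, going from the gas phase to a conductor-like polarizable continuum model of acetonitrile at B3LYP-D3(BJ)/def2-SVP, in electronic energy, raises the barrier, counted from the reactant at its lowest located minimum, by 2.4 kcal/mol, and going from the gas phase to the SMD (solvation model based on density) continuum model of acetonitrile at B3LYP-D3(BJ)/def2-SVP, in electronic energy, raises the barrier, counted from the reactant at its lowest located minimum, by 3.3 kcal/mol.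

Where does the step lead? The path closes with a -33.9 kcal/mol reaction energy in electronic energy between the minima at the two ends of the path at B3LYP-D3(BJ)/def2-SVP in the gas phase. The step has a -33.8 kcal/mol reaction energy in electronic energy between the minima at the two ends of the path at ωB97M-V/def2-TZVP//B3LYP-D3(BJ)/def2-SVP in the gas phase.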